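Drawn out, `CC(=O)c1ccc([C@H:7]2[CH2:1][C:8](=O)[O:2]2)cc1` is a four-membered lactone ring with a para-substituted benzene ring attached. C7 carries that aryl group and one hydrogen, and the acetyl group stands para to C7 on the benzene ring. C1, next to C7, is a bare methylene. C8 bears the exocyclic carbonyl oxygen, and O2 closes the ring by joining C8 to C7. Nothing else sits on the four ring atoms.

The ring has four bonds, and it can come apart across either pair of opposite bonds. That is the fork. The first path is `CC(=O)c1ccc([C@H:7]2[CH2:1][C:8](=O)[O:2]2)cc1>>CC(=O)c1ccc([CH:7]=[CH2:1])cc1.O=[C:8]=[O:2]`, the loss of carbon dioxide. C1-C8 and C7-O2 break; C1-C7 rises to a double bond, and O2-C8 rises to a double bond. The product alkene keeps the aryl group on C7, with C1 as its methylene end. The second path is `CC(=O)c1ccc([C@@H:7]2[CH2:1][C:8](=O)[O:2]2)cc1>>CC(=O)c1ccc([CH:7]=[O:2])cc1.O=[C:8]=[CH2:1]`, the loss of a ketene. C1-C7 and O2-C8 break; C1-C8 rises to a double bond, and C7-O2 rises to a double bond. Here O2 stays on C7 as the aldehyde oxygen, while C1 and C8 depart as the ketene. The lactones drawn for the two paths are mirror images, but either enantiomer can take either path. Each path breaks one bond at C7. On both paths the acetyl group takes no part in the bonds that change, and it ends up in the benzene-bearing product.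

The forecaster reasoned that the two paths would differ in what they make. The forecaster argued that the carbon dioxide path would turn the ring carbonyl into a second, very strong carbon-oxygen double bond. It expected a conjugated styrene-type alkene from that path as well. The forecaster reasoned that this fragmentation would be strongly downhill and that its transition state would borrow from that stability. The ketene path would have to build a cumulated unit, a much poorer sink in the forecaster's view. The forecaster expected that the loss of carbon dioxide would be the path with the lower barrier, and it guessed a definite figure for the gap between the two.

What follows is electronic energy at ωB97M-V/def2-TZVP on geometries from B3LYP-D3(BJ)/def2-SVP in the gas phase wherever nothing else is named, with each barrier counted from the reactant at its lowest located minimum. The blind forecast that the loss of carbon dioxide path would have the lower barrier holds: the barrier in electronic energy above the reactant at its lowest located minimum at ωB97M-V/def2-TZVP//B3LYP-D3(BJ)/def2-SVP in the gas phase on the loss of carbon dioxide path, 40.3 kcal/mol, is lower than that on the loss of a ketene path, 56.2 kcal/mol. As for the margin, the blind forecast of 10.0 kcal/mol for the gap by which the loss of carbon dioxide path would lie below the other, both barriers taken in electronic energy above the reactant at its lowest located minimum at ωB97M-V/def2-TZVP//B3LYP-D3(BJ)/def2-SVP in the gas phase, came out 5.9 kcal/mol too small. In the calculation, the loss of carbon dioxide path is favoured over the loss of a ketene path, of the paths computed. Stated on its own, the barrier in electronic energy above the reactant at its lowest located minimum at ωB97M-V/def2-TZVP//B3LYP-D3(BJ)/def2-SVP in the gas phase of the loss of a ketene path lies 15.9 kcal/mol above that of the loss of carbon dioxide path.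

What separates the two transition states is a question about the ring bonds. The bond orders are of Wiberg's kind, in the IAO basis, at B3LYP-D3(BJ)/def2-SVP. The optimised structure on the carbon dioxide path has C1-C8 at 1.73 Å and C7-O2 at 2.23 Å at the transition state of the loss of carbon dioxide path. Read through the bond orders, at the transition state of the loss of carbon dioxide path, C1-C8 is less advanced than C7-O2. On the ketene path, the saddle point has C1-C7 at 2.38 Å and O2-C8 at 1.67 Å at the transition state of the loss of a ketene path.

How far have the breaking bonds come on each path? The mean share of their change in bond order that the two breaking bonds have made at the transition state of the loss of carbon dioxide path, 58%, and that at the transition state of the loss of a ketene path, 59%, are about the same. On the position of the saddle points along the two paths, the transition state is central in both paths. The balance between the two breaking bonds is a separate question, and here the synchronicity at the transition state of the loss of carbon dioxide path, 0.59, is smaller than that at the transition state of the loss of a ketene path, 0.82.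

The two sides of each overall reaction can also be set against each other: the reaction energy in electronic energy between the separate, relaxed molecules of the two sides at ωB97M-V/def2-TZVP//B3LYP-D3(BJ)/def2-SVP in the gas phase on the loss of carbon dioxide path, -9.9 kcal/mol, is lower than that on the loss of a ketene path, 28.7 kcal/mol. The last pair of numbers comes from the geometry optimisations themselves: the barrier in electronic energy above the reactant at its lowest located minimum at B3LYP-D3(BJ)/def2-SVP in the gas phase on the loss of carbon dioxide path, 33.3 kcal/mol, is lower than that on the loss of a ketene path, 49.3 kcal/mol.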